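The 3-(trifluoromethyl)phenyl member is drawn as `C/[N:4]=[CH:9]/[O:1][C:5](=O)c1cccc(C(F)(F)F)c1>>C[N:4]([CH:9]=[O:1])[C:5](=O)c1cccc(C(F)(F)F)c1`, and the hydrogen member as `C/[N:4]=[CH:9]/[O:1][CH:5]=O>>C[N:4]([CH:9]=[O:1])[CH:5]=O`. Taken from left to right as drawn, the one reaction is a Mumm rearrangement and so is the other.

The one change between the two structures is the group on C5: a 3-(trifluoromethyl)phenyl ring in the 3-(trifluoromethyl)phenyl member, a hydrogen atom in the hydrogen member. On the left-hand side of each reaction stands an open chain in which N4 carries a methyl group and a double bond to C9. C9 carries a hydrogen atom and a single bond to O1, and O1 is bonded to C5, a carbonyl carbon. On the right-hand side, N4 carries the methyl group, C9 and C5, and each of these two carbons has its own carbonyl oxygen. Each side holds one molecule, an isomer of the other.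

The bond changes are the same in both members. The right-hand side has the N4-C5 bond, absent on the left-hand side, and the O1-C5 bond is gone. C9-O1 rises to a double bond, and C9-N4 drops to a single bond. The changed group stands directly on C5, an atom whose bonds change, on both sides. In the 3-(trifluoromethyl)phenyl member, the ring carbon bonded to C5 is next to that atom, and the trifluoromethyl group stands on the ring, meta to that ring carbon.

Structures are not part of the comparison: reactants and products are those of B3LYP-D3(BJ)/def2-SVP, and so are the harmonic frequencies; which member has the lower, that is the more negative, reaction energy is said only for differences above 1.0 kcal/mol; both reaction energies are defined alike: the difference between the reactant and the product, each at its lowest located minimum, with the left-hand side subtracted; the reaction energies compared come from the single level B3LYP-D3(BJ)/def2-SVP, for the gas phase; free energy is meant at 298.15 K, with each molecule as an ideal gas at 1 atm. For the reaction energy in electronic energy the calculation returns -18.2 kcal/mol for the 3-(trifluoromethyl)phenyl member and -23.0 kcal/mol for the hydrogen member; the difference comes to 4.8 kcal/mol, and the lower value belongs to the hydrogen member. The 3-(trifluoromethyl)phenyl member's reaction energy in free energy amounts to -16.4 kcal/mol, the hydrogen member's to -22.0 kcal/mol: a difference of 5.6 kcal/mol, and the hydrogen member lies lower. The hydrogen member's reaction energy less the 3-(trifluoromethyl)phenyl member's equals the energy of an exchange on paper, in which the hydrogen member's reaction runs forwards and the 3-(trifluoromethyl)phenyl member's backwards. The shifts from electronic energy to free energy are +1.8 kcal/mol (the 3-(trifluoromethyl)phenyl member) and +1.0 kcal/mol (the hydrogen member); the difference between the two changes by 0.8 kcal/mol, from -4.8 kcal/mol to -5.6 kcal/mol. For 136 pairs from 109 reactions of the class, one reaction energy shifts by 1.6 kcal/mol and a pair's difference by 0.6 kcal/mol (median sizes); in eight pairs out of ten the difference changes by 1.0 kcal/mol at most; a lower member is named in electronic energy in 96 pairs; in free energy that member stays lower in 91, gives way in none, and the call is too close in 5; this pair is part of that count. In the case of one more pair from this class, the difference in free energy can be put equal to the one in electronic energy, a rule that is off by 1.0 kcal/mol or less eight times out of ten; in 91 of the 96 ranked pairs the lower member stays the same; single reaction energies are shifted at least twice as much, 1.6 kcal/mol against 0.6 kcal/mol in the median; the accuracy of the harmonic treatment is not what these counts test. This pair: a change of 0.8 kcal/mol in the difference, within the 1.0 kcal/mol that covers eight pairs in ten; the hydrogen member stays the lower member, in electronic energy and in free energy.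

How often such an estimate holds was counted on some computed cases of the class; for further cases it may hold less often.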